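Start with the ring: all four bonds that change in this step lie in the four-membered ring of the reactant in this reaction: `C[C@H:9]1[C:8](=O)[NH:4][C@@H:5]1O>>[H]/[N:4]=[CH:5]/O.C[CH:9]=[C:8]=O`. A class here gathers steps in which the same bonds change; in this step a carbon-carbon bond breaks, a carbon-nitrogen bond breaks, a carbon-carbon single bond becomes a double bond and a carbon-nitrogen single bond becomes a double bond; its fellow members are steps that start from one molecule, from two public data sets, recomputed here. The sorting looks at the changing bonds and at which of them share an atom, at nothing beyond in the molecule; the members hold up to 9 non-hydrogen atoms. The reactant is a lactam, a cyclic amide whose ring runs C9, C8, N4, C5 and back to C9. C8 is the carbonyl carbon of the amide and is bonded to N4, which bears one hydrogen. C5, the other ring neighbour of N4, bears a hydroxyl group and one hydrogen. C9 bears a methyl group and one hydrogen, and links C8 to C5. C5 and C9 are the two stereocentres as drawn. C5-C9 breaks and N4-C8 breaks; these two ring bonds share no atom, so the ring opens into two molecules, one holding N4 and C5, the other holding C8 and C9. At the saddle point the reacting atoms form a ring of four atoms. C5-N4 rises to a double bond, giving the imine `[H]/[N:4]=[CH:5]/O`, in which N4 bears one hydrogen and C5 bears the hydroxyl group and one hydrogen. C9-C8 rises to a double bond, giving methylketene, `C[CH:9]=[C:8]=O`, in which C8 is doubly bonded to both C9 and its oxygen. B3LYP-D3(BJ)/def2-SVP, gas phase, for energies, geometries and harmonic frequencies alike; in this class one molecule passes through the saddle point, and both barriers count from the minimum at the reactant end of the path. Vibrations keep half a quantum each even at absolute zero: the zero-point energy; its change on the way to the saddle point goes into the barrier. A correction of -2.8 kcal/mol leads from this step's barrier of 53.9 kcal/mol in electronic energy to 51.1 kcal/mol with zero-point energy. Over 77 counted steps of the class: a median correction of -3.1 kcal/mol, -3.9 kcal/mol to -1.9 kcal/mol for four in five; this step's correction lies inside that range. The rule to carry over: electronic barrier less 3.1 kcal/mol gives the barrier with zero-point energy, within 1.2 kcal/mol for at least four in five counted steps. For this step the median correction gives 50.8 kcal/mol, the computed barrier 51.1 kcal/mol: a gap of 0.3 kcal/mol, inside the margin.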